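Four carbon-carbon bonds are at issue in `N[C:7](=[C:2](N)N)/[CH:4]=[CH:5]/N>>N[C:7]1=[CH:4][C@H:5](N)[C:2]1(N)N`: C2-C5, C2-C7, C7-C4 and C4-C5. A carbon-carbon bond forms, a carbon-carbon single bond becomes a double bond and two carbon-carbon double bonds become single bonds: this step and the other members of its class, steps that start from one molecule, taken from a public data set and computed anew, share this pattern of bonds. For the class it counts which bonds change and which of them share an atom, nothing else in the molecule; no member has more than 10 non-hydrogen atoms. The reactant is an open chain of four carbons, a conjugated diene, with one double bond between C2 and C7 and the other between C4 and C5, joined through the single bond C7-C4. Three of the four chain carbons carry amino groups: two on C2, one on C7 and one on C5. C4 and C5 each bear one hydrogen. Across the C4-C5 double bond, C7 and the amino group on C5 stand trans, as drawn. C2 and C5 are the two ends of the chain. C2-C5 forms between those ends. C2-C7 drops to a single bond, C7-C4 rises to a double bond and C4-C5 drops to a single bond. At the saddle point the reacting atoms form a ring of four atoms. The product is a cyclobutene, a new ring of four carbons with its double bond at C7-C4. In that ring C2 bears two amino groups, and C5 is a new stereocentre bearing one amino group and one hydrogen. Counted from the minimum at the reactant end of the path: electronic energies, gas phase, geometries from B3LYP-D3(BJ)/def2-SVP throughout. This step's barrier is 34.4 kcal/mol at M06-2X/def2-TZVP and 33.0 kcal/mol at ωB97M-V/def2-TZVP: it moves by -1.4 kcal/mol. Over 388 steps of the class, computed alike, that change has a median of -1.5 kcal/mol; its middle eight tenths run from -1.9 kcal/mol to -1.1 kcal/mol: this step lies inside that span. For a next step of this class computed alike, add the class's median to its barrier at M06-2X/def2-TZVP and allow 0.4 kcal/mol either way for the barrier at ωB97M-V/def2-TZVP: in the class itself that held for eight of ten or more of the steps. With nothing added this step's barriers at M06-2X/def2-TZVP and at ωB97M-V/def2-TZVP lie 1.4 kcal/mol apart; once the median is added the distance is 0.1 kcal/mol (the sum: 32.9 kcal/mol): within the allowance. This step belongs to the 388 steps counted.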